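Groups at the reacting atoms, straight off the drawing: `CC/[CH:5]=[N+:7](/C)[CH2-:9].C[C:3]#[C:2]Br>>CC[C@H:5]1[N:7](C)[CH2:9][C:3](C)=[C:2]1Br`. C5 carries an ethyl group and a hydrogen, C9 is a methylene end with a formal negative charge, C2 carries a bromine and C3 carries a methyl group. The step drawn here, read from left to right, is a 1,3-dipolar cycloaddition of an azomethine ylide to an alkyne.

The ylide `[CH2-:9]/[N+:7](C)=[CH:5]\CC` is a chain of three atoms, C5, N7 and C9, with C5 double-bonded to N7; N7 bears a methyl group and a formal positive charge. Its partner, the alkyne `C[C:3]#[C:2]Br`, is a neutral molecule with a triple bond between C2 and C3. The product `CC[C@@H:5]1[C:2](Br)=[C:3](C)[CH2:9][N:7]1C` is one neutral molecule, a five-membered ring made of C5, N7, C9, C3 and C2. Two bonds form: C5-C2 is a new bond, and C9-C3 is a new bond. No bond is gone outright in the drawing. C5-N7 drops to a single bond, and C2-C3 drops to a double bond, the one double bond of the ring. Both formal charges are gone from N7 and C9. C5 is a stereocentre in the product, drawn with one configuration.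

Both levels are run on one set of geometries, from B3LYP-D3(BJ)/def2-SVP; by reaction energy is meant the difference between the separate, relaxed molecules of the two sides; the energies are electronic, in the gas phase. At B3LYP/def2-SVP this step's reaction energy is -82.1 kcal/mol; at B3LYP-D3(BJ)/def2-SVP it is -91.9 kcal/mol: a shift of -9.8 kcal/mol. For this class (482 counted steps), shifts run from -9.2 kcal/mol to -6.0 kcal/mol in eight cases of ten, with a median of -7.4 kcal/mol; this step is among those counted and lies under that span. On a further step of the class, the reaction energy at B3LYP-D3(BJ)/def2-SVP is estimated as the one at B3LYP/def2-SVP less 7.4 kcal/mol, usually to within 1.8 kcal/mol (how far that span reaches from its median); that margin is on the change of level alone. For this step the rule yields -82.1 kcal/mol less 7.4 kcal/mol, that is -89.5 kcal/mol; at B3LYP-D3(BJ)/def2-SVP the calculation gives -91.9 kcal/mol; the difference, 2.4 kcal/mol, is outside the margin.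

How often such an estimate holds was counted on some computed cases of the class; for further cases it may hold less often.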